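Start with the drawing, and with the groups at the reacting atoms: `C[C@@H:4](C(F)(F)F)[CH2:6][N+:9](C)(C)[O-:5]>>C[C:4](C(F)(F)F)=[CH2:6].C[N:9](C)[OH:5]`. The step drawn here, read from left to right, is a Cope elimination. What sits on C4 in `C[C@H:4]([CH2:6][N+:9](C)(C)[O-:5])C(F)(F)F`? You find a methyl group, a trifluoromethyl group, the hydrogen H4 and the methylene carbon C6, and these four different groups make C4 a stereocentre as drawn. And on the neighbouring carbon? C6 bears two hydrogens and the nitrogen N9, which in turn carries two methyl groups and the oxygen O5. You see a positive formal charge on N9 and a negative formal charge on O5, so the molecule is an amine oxide, neutral overall. Which bonds change? H4-C4 breaks, H4-O5 forms, and C6-N9 breaks as well, so the one reactant gives two molecules. What is new in them? In `[CH2:6]=[C:4](C)C(F)(F)F`, C4-C6 rises to a double bond, and C6 is a methylene end. In `C[N:9](C)[OH:5]`, O5 bears the former H4, and N9 and O5 carry no formal charge. Counted from the reactant at its lowest located minimum: electronic energies, gas phase, geometries from B3LYP-D3(BJ)/def2-SVP throughout. 15.2 kcal/mol at B3LYP/def2-SVP, 15.8 kcal/mol at B3LYP-D3(BJ)/def2-SVP: this step's barrier moves by +0.6 kcal/mol between the two. Of its class 58 steps are computed alike: for them that move has a median of +0.6 kcal/mol, and eight of ten lie between -0.2 kcal/mol and +1.3 kcal/mol: this step lies inside that span. The class's median move, +0.6 kcal/mol, is smaller than the allowance, so it is the allowance that counts; the barrier at B3LYP-D3(BJ)/def2-SVP of a next step computed alike is estimated by its barrier at B3LYP/def2-SVP with the class's median added, give or take 0.8 kcal/mol: in the class itself that held for eight of ten or more of the steps. Taken as it is, this step's barrier at B3LYP/def2-SVP misses the one at B3LYP-D3(BJ)/def2-SVP by 0.6 kcal/mol; adding the median gives 15.8 kcal/mol and leaves 0.0 kcal/mol: within the allowance. This step is itself among the 58 steps counted. With the geometries unchanged, a better level, ωB97M-V/def2-TZVP, gives this step a barrier of 23.5 kcal/mol.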